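`Fc1ccccc1[C:6]#[N+:3][O-:1].FC(F)(F)[C:8]#[CH:4]>>Fc1ccccc1-[c:6]1[n:3][o:1][c:8](C(F)(F)F)[cH:4]1`

`Fc1ccccc1[C:6]#[N+:3][O-:1].CO[C:8]#[CH:4]>>CO[c:8]1[o:1][n:3][c:6](-c2ccccc2F)[cH:4]1`

Taken from left to right as drawn, the one reaction is a 1,3-dipolar cycloaddition of a nitrile oxide to an alkyne and so is the other.

Same in both members: the left-hand side holds a nitrile oxide in which C6 is triple-bonded to N3, and N3, with a positive formal charge, is singly bonded to O1, with a negative one. C6 also bears a phenyl ring with a fluorine on the ring carbon next to the point of attachment. The second molecule on the left is a terminal alkyne, with a hydrogen on C4 and the varied group on C8.

The right-hand side of each member is one molecule, built around a five-membered ring that runs O1, N3, C6, C4, C8 and back to O1, and the formal charges are gone. Two bonds are new on the right: C6-C4 and O1-C8. No link between two atoms is lost, but the triple bonds C6-N3 and C4-C8 of the left-hand side are gone as triple bonds, and both pairs of atoms are now neighbours in the ring.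

The one change between the members is the group on C8. The trifluoromethyl member has a trifluoromethyl group, joined through its carbon, and the methoxy member has a methoxy group, joined through its oxygen. On the left-hand side, the group stands directly on C8, one end of the triple bond C4-C8. On the right-hand side, it stands on C8 again, now one end of the new O1-C8 bond and the ring neighbour of C4, which is one end of the new C6-C4 bond.

Both reaction energies are defined alike: the difference between the separate, relaxed molecules of the two sides, with the left-hand side subtracted; the four numbers rest on the structures optimised at B3LYP-D3(BJ)/def2-SVP; reaction energies are ranked with their signs, the more negative being the lower, and not ranked at 1.0 kcal/mol or less apart; only the level changes; the reaction energies stay electronic and in the gas phase.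

For the reaction energy at B3LYP-D3(BJ)/def2-SVP the calculation returns -84.1 kcal/mol for the trifluoromethyl member and -91.1 kcal/mol for the methoxy member; the two differ by 7.0 kcal/mol, with the methoxy member the lower.

At ωB97M-V/def2-TZVP, -87.3 kcal/mol is computed as the reaction energy of the trifluoromethyl member, -95.3 kcal/mol as that of the methoxy member; the two differ by 8.0 kcal/mol, with the methoxy member the lower.

Run the methoxy member's reaction forwards and the trifluoromethyl member's backwards, on paper: the energy of that exchange is the methoxy member's reaction energy less the trifluoromethyl member's.

As the level changes, the trifluoromethyl member's reaction energy shifts by -3.2 kcal/mol, the methoxy member's by -4.2 kcal/mol: the difference goes from -7.0 kcal/mol to -8.0 kcal/mol, a change of 1.0 kcal/mol.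

Within the class (101 counted pairs from 82 reactions), by size, reaction energies shift by 3.1 kcal/mol in the median and differences change by 0.5 kcal/mol; eight in ten differences change by no more than 1.1 kcal/mol; a lower member is named at B3LYP-D3(BJ)/def2-SVP in 61 pairs; at ωB97M-V/def2-TZVP that member stays lower in 51, gives way in none, and the call is too close in 10; this pair was itself counted.

For one more pair from the class, the difference at B3LYP-D3(BJ)/def2-SVP is kept as the estimate at ωB97M-V/def2-TZVP, with 1.1 kcal/mol either way covering eight cases out of ten; the ranking is kept in 51 of 61 ranked pairs; one reaction energy alone shifts by 3.1 kcal/mol in the median, at least double the 0.5 kcal/mol of a difference; agreement between the two settings is counted; the accuracy of either level is a separate matter.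

For this pair the rule is off by 1.0 kcal/mol, a miss within the 1.1 kcal/mol that covers eight pairs in ten; the ranking is the same both times: the methoxy member lies lower at B3LYP-D3(BJ)/def2-SVP and at ωB97M-V/def2-TZVP.

How often such an estimate holds was counted on some computed cases of the class; for further cases it may hold less often.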